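`Cl[C:5]#[N+:9][O-:1].C[C:7]1=[CH:3]CCCC1=O`

Let us start with the bonds. C5-C7 forms and O1-C3 forms, and these two bonds join the partners. We write the three-atom partner as `Cl[C:5]#[N+:9][O-:1]`: O1 carries the formal negative charge, N9 the positive one, and C5 bears the chlorine. The other partner is `C[C:7]1=[CH:3]CCCC1=O`, a six-membered ring ketone. Its ring double bond runs between C7, which bears the methyl group and sits next to the carbonyl carbon, and C3, which bears a hydrogen. In the drawn product `C[C@:7]12C(=O)CCC[C@H:3]1[O:1][N:9]=[C:5]2Cl`, C5-N9 drops to a double bond and C7-C3 drops to a single bond. The reacting atoms O1, N9, C5, C7 and C3 form a ring of five atoms at the transition state.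

So much for the drawing. Now we ask what people mean when they say "the barrier" of this step. How high is the saddle point? Counted from where? And does the answer depend on who does the counting?

We need a convention before any energy goes on the board: what follows is electronic energy at ωB97M-V/def2-TZVP on geometries from B3LYP-D3(BJ)/def2-SVP in the gas phase wherever nothing else is named, with each barrier counted from the separated molecules. With that fixed, the calculation gives a barrier in electronic energy above the separated molecules at ωB97M-V/def2-TZVP//B3LYP-D3(BJ)/def2-SVP in the gas phase that comes to 7.5 kcal/mol.

Now the starting point of the count. Two molecules that approach each other can settle into a complex on the way to the saddle point, and that complex is a zero of its own. For the same saddle point we then find a barrier in electronic energy above the complex of the two partners at ωB97M-V/def2-TZVP//B3LYP-D3(BJ)/def2-SVP in the gas phase that comes to 13.4 kcal/mol.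

How far apart do the two zeros lie at the level of the geometries themselves? There, counted from the complex of the two partners the barrier in electronic energy at B3LYP-D3(BJ)/def2-SVP in the gas phase is 7.8 kcal/mol higher than counted from the separated molecules. The depth of the complex is no sharp number here: in a double-zeta basis close partners borrow each other's basis functions, and that lowers both the complex and the transition state by a few kcal/mol against the separated molecules.

Next we keep the geometries untouched and change only the level. Side by side, the barrier in electronic energy above the separated molecules in the gas phase, always with the saddle point and the minima on both sides as optimised at B3LYP-D3(BJ)/def2-SVP, comes to 2.7 kcal/mol at B3LYP-D3(BJ)/def2-SVP, 6.8 kcal/mol at M06-2X/6-31G(d), 6.1 kcal/mol at PBE0-D3(BJ)/def2-TZVP, 7.5 kcal/mol at ωB97X-D/def2-SVP and 7.5 kcal/mol at ωB97M-V/def2-TZVP.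

We can also write each one as a shift against the geometry's own level. To begin, set against B3LYP-D3(BJ)/def2-SVP, M06-2X/6-31G(d)//B3LYP-D3(BJ)/def2-SVP raises the barrier, counted from the separated molecules, by 4.1 kcal/mol, both in electronic energy in the gas phase. Next on the board, set against B3LYP-D3(BJ)/def2-SVP, PBE0-D3(BJ)/def2-TZVP//B3LYP-D3(BJ)/def2-SVP raises the barrier, counted from the separated molecules, by 3.5 kcal/mol, both in electronic energy in the gas phase. And for the third, set against B3LYP-D3(BJ)/def2-SVP, ωB97X-D/def2-SVP//B3LYP-D3(BJ)/def2-SVP raises the barrier, counted from the separated molecules, by 4.8 kcal/mol, both in electronic energy in the gas phase.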